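`CCOC(=O)[CH2:6][C:9](=O)[CH:3]=[N+:1]=[N-:7]`

C6-C3 has to be made, and C6-C9 and C3-N1 have to be broken, in `CCOC(=O)[CH2:6][C:9](=O)[CH:3]=[N+:1]=[N-:7]>>CCOC(=O)[CH2:6][CH:3]=[C:9]=O.[N:1]#[N:7]`. As drawn, from left to right, this step is a Wolff rearrangement.

Start with the reactant, `CCOC(=O)[CH2:6][C:9](=O)[CH:3]=[N+:1]=[N-:7]`: an open chain with the ethyl ester at one end and the diazo unit at the other. Reading along from the ester, its carbonyl carbon carries the methylene carbon C6, C6 is bonded to the ketone carbon C9, and C9 is bonded to C3. C3 bears one hydrogen and is drawn with a double bond to N1, and N1 with a double bond to the terminal N7. The formal charges sit on the two nitrogens, plus on N1 and minus on N7, and the molecule is neutral overall.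

Note to self: keep the three carbons straight. C3 holds the nitrogens, C9 holds the ketone oxygen, and C6 holds the ester group and two hydrogens.

Now the changes. C6-C9 breaks and C6-C3 forms, so the methylene carbon with its ester group changes partner, from C9 to C3. C3-N1 breaks, which takes both nitrogens off the carbon chain. C9-C3 rises to a double bond, and N1-N7 rises to a triple bond. The ethyl ester stands outside all of these changes, and C9 keeps its oxygen.

The step gives two molecules. The ketene `CCOC(=O)[CH2:6][CH:3]=[C:9]=O` is new in its C6-C3 bond and its C9-C3 double bond: C3 now bears C6 and its hydrogen, and C9 bears C3 and the oxygen. The other molecule is `N#N`, with no formal charge on either nitrogen.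

In this class one molecule passes through the saddle point; level, geometries and harmonic frequencies: B3LYP-D3(BJ)/def2-SVP, gas phase; both barriers count from the reactant at its lowest located minimum. Zero-point energy is what a molecule's vibrations keep at absolute zero; a barrier takes in its change from starting point to saddle point. This reaction's barrier: 48.2 kcal/mol in electronic energy, 44.3 kcal/mol with zero-point energy; the correction is -3.9 kcal/mol. Four in five of 104 counted reactions of the class show a correction from -3.9 kcal/mol to -3.3 kcal/mol, median -3.6 kcal/mol. A margin of 0.3 kcal/mol around the electronic barrier less 3.6 kcal/mol took in at least four in five of these reactions: keep it for a further reaction. 48.2 kcal/mol less 3.6 kcal/mol leaves 44.6 kcal/mol; computed: 44.3 kcal/mol; the gap, 0.3 kcal/mol, lies inside the margin. B3LYP-D3(BJ)/def2-SVP puts this step's electronic barrier too high: on the same geometries ωB97M-V/def2-TZVP gives 37.1 kcal/mol.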